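`CC(C)O[C:8]1=[C:1](C(F)(F)F)[CH2:2][N:4]=[N:9][CH2:3]1`

An isopropoxy group sits on C8 and a trifluoromethyl group on C1, and these two carbons share the carbon-carbon double bond in the ring of `CC(C)O[C:8]1=[C:1](C(F)(F)F)[CH2:2][N:4]=[N:9][CH2:3]1`. Each has a methylene neighbour, C2 beside C1 and C3 beside C8, and these methylene carbons carry N4 and N9, the two nitrogens of a nitrogen-nitrogen double bond. The ring has six members. The change to be followed is `CC(C)O[C:8]1=[C:1](C(F)(F)F)[CH2:2][N:4]=[N:9][CH2:3]1>>CC(C)O[C:8]([C:1](C(F)(F)F)=[CH2:2])=[CH2:3].[N:4]#[N:9]`. As drawn, from left to right, this step is a retro-Diels-Alder loss of dinitrogen from a 3,6-dihydropyridazine to a diene. Reading the two sides against each other, C2-N4 and C3-N9 break, C2-C1 and C8-C3 rise to double bonds, C1-C8 drops to a single bond, N4-N9 rises to a triple bond, and N4 and N9 leave as dinitrogen.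

How high is the saddle point between the ring and these products, and what number does that height take when the kind of energy, the level or the medium is changed? Unless something else is named, an energy here is an electronic energy at ωB97M-V/def2-TZVP on geometries from B3LYP-D3(BJ)/def2-SVP in the gas phase, and a barrier is counted from the reactant at its lowest located minimum. On this footing the calculation gives a barrier in electronic energy above the reactant at its lowest located minimum at ωB97M-V/def2-TZVP//B3LYP-D3(BJ)/def2-SVP in the gas phase that comes to 13.1 kcal/mol.

Zero-point energy is the vibrational energy that a molecule keeps even in its lowest vibrational state. With this term included, the step has a barrier in electronic energy with zero-point energy above the reactant at its lowest located minimum at ωB97M-V/def2-TZVP//B3LYP-D3(BJ)/def2-SVP in the gas phase that comes to 11.5 kcal/mol. Enthalpy comes next, with a barrier in enthalpy above the reactant at its lowest located minimum at ωB97M-V/def2-TZVP//B3LYP-D3(BJ)/def2-SVP in the gas phase that comes to 11.5 kcal/mol. Free energy then gives a barrier in free energy (harmonic, 1 atm) above the reactant at its lowest located minimum at ωB97M-V/def2-TZVP//B3LYP-D3(BJ)/def2-SVP in the gas phase that comes to 11.5 kcal/mol. With the low modes treated after Grimme, the calculation arrives at a barrier in free energy (low modes after Grimme, 1 atm) above the reactant at its lowest located minimum at ωB97M-V/def2-TZVP//B3LYP-D3(BJ)/def2-SVP in the gas phase that comes to 11.5 kcal/mol. A change of standard state brings a barrier in free energy (harmonic, 1 M) above the reactant at its lowest located minimum at ωB97M-V/def2-TZVP//B3LYP-D3(BJ)/def2-SVP in the gas phase that comes to 11.5 kcal/mol. Both changes at once give a barrier in free energy (low modes after Grimme, 1 M) above the reactant at its lowest located minimum at ωB97M-V/def2-TZVP//B3LYP-D3(BJ)/def2-SVP in the gas phase that comes to 11.5 kcal/mol. The same comparison can also be made with the energies from the geometry optimisation itself. There, going from electronic energy to electronic energy with zero-point energy at B3LYP-D3(BJ)/def2-SVP in the gas phase lowers the barrier, counted from the reactant at its lowest located minimum, by 1.6 kcal/mol. Likewise, going from electronic energy to free energy (harmonic, 1 atm) at B3LYP-D3(BJ)/def2-SVP in the gas phase lowers the barrier, counted from the reactant at its lowest located minimum, by 1.5 kcal/mol.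

What happens to the number when the method alone is exchanged? Keeping the structures of the saddle point and of the minima on both sides as B3LYP-D3(BJ)/def2-SVP gave them, the barrier in electronic energy above the reactant at its lowest located minimum in the gas phase is 10.4 kcal/mol at B3LYP-D3(BJ)/def2-SVP, 12.1 kcal/mol at M06-2X/def2-TZVP, 12.5 kcal/mol at PBE0-D3(BJ)/def2-TZVP and 13.1 kcal/mol at ωB97M-V/def2-TZVP. Measured from the first of these, going from B3LYP-D3(BJ)/def2-SVP to M06-2X/def2-TZVP//B3LYP-D3(BJ)/def2-SVP, in electronic energy in the gas phase, raises the barrier, counted from the reactant at its lowest located minimum, by 1.8 kcal/mol. In the same comparison, going from B3LYP-D3(BJ)/def2-SVP to PBE0-D3(BJ)/def2-TZVP//B3LYP-D3(BJ)/def2-SVP, in electronic energy in the gas phase, raises the barrier, counted from the reactant at its lowest located minimum, by 2.1 kcal/mol.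

What do continuum media do to the barrier? For the polar medium, going from the gas phase to a conductor-like polarizable continuum model of acetonitrile at B3LYP-D3(BJ)/def2-SVP, in electronic energy, raises the barrier, counted from the reactant at its lowest located minimum, by 1.7 kcal/mol. A second model of that medium has this result: going from the gas phase to the SMD (solvation model based on density) continuum model of acetonitrile at B3LYP-D3(BJ)/def2-SVP, in electronic energy, raises the barrier, counted from the reactant at its lowest located minimum, by 2.5 kcal/mol. For the other medium, going from the gas phase to a conductor-like polarizable continuum model of toluene at B3LYP-D3(BJ)/def2-SVP, in electronic energy, moves the barrier, counted from the reactant at its lowest located minimum, by 0.9 kcal/mol, which counts as about the same. Its second model has this result: going from the gas phase to the SMD (solvation model based on density) continuum model of toluene at B3LYP-D3(BJ)/def2-SVP, in electronic energy, raises the barrier, counted from the reactant at its lowest located minimum, by 1.4 kcal/mol.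

Where does the step lead? The path closes with a reaction energy in electronic energy between the minima at the two ends of the path at B3LYP-D3(BJ)/def2-SVP in the gas phase that comes to -34.0 kcal/mol. The step has a reaction energy in electronic energy between the minima at the two ends of the path at ωB97M-V/def2-TZVP//B3LYP-D3(BJ)/def2-SVP in the gas phase that comes to -39.1 kcal/mol.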